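This case opens on the bonds of one step: `O=S(=O)(c1cc[c:1]([I:4])cc1)C1(c2cccc(F)c2)CCCCC1.[Cu:2]<-1([N:3]2CCCC2=O)<-[n]2ccccc2-c2[n]1cccc2>>[Cu:2]<-1(<-[n]2ccccc2-c2[n]1cccc2)([N:3]1CCCC1=O)([I:4])[c:1]1ccc(cc1)S(=O)(C1(CCCCC1)c1cccc(c1)F)=O`. As drawn, Cu2-C1 and Cu2-I4 form, and C1-I4 breaks. The step is an oxidative addition of an aryl halide to a neutral copper complex. The ligands of Cu2 at the start include bipyridine and a deprotonated pyrrolidinone. Behind both geometries and energies stands the neural network potential OrbMol v2.

N3 is the ring atom of the pyrrolidinone attached to Cu2, and a carbonyl group stands next to it in that ring. The bipyridine holds Cu2 through both of its ring nitrogens, and it remains on the metal in the product drawing, as does N3. The aryl partner carries I4 on C1 and, para to that carbon, a sulfonyl group. The sulfur of that group also holds a cyclohexane ring, and the ring carbon attached to sulfur bears a meta-fluorophenyl group. All of this periphery appears unchanged on the product side, where C1 and I4 are drawn as separate ligands on Cu2.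

The drawing leaves several matters open. Do the partners begin as separate molecules or as one assembly? At the start the two drawn molecules form a single complex. At the start the aryl halide lies beside the complex and is not bound to Cu2, so the barrier holds its whole approach. Which spin state does the complex carry? The complex was taken as a singlet throughout.

How far has the breaking bond travelled when the saddle point is reached? C1-I4 reads 2.41 Å at the saddle point, against 2.09 Å before the step and 3.03 Å after the step. How do the new contacts to the metal develop across the same points? At the saddle point Cu2-C1 is 2.05 Å, after the step 1.89 Å. Cu2-I4 is 2.53 Å at the transition state and 2.49 Å after the step. Does the pyrrolidinone nitrogen keep its place on the metal during the change? Cu2-N3 is 1.97 Å at the saddle and 1.89 Å after the step. What happens to the angles at the metal as the aryl carbon and the iodine part? The angle C1-Cu2-I4 is 62° at the transition state and 86° after the step. The angle N3-Cu2-C1 passes from 90° at the transition state to 83° after the step.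

How much does the passage cost, and where does the product lie? OrbMol v2 aims to copy ωB97M-V/def2-TZVPD, and a small network taught at this level on like steps corrected the electronic energies. The electronic energies hold no zero-point energy. The zero is the starting form, in gas-phase electronic energy. The step demands a climb of 28.3 kcal/mol to the saddle point. The barrier starts from a single conformer and arrangement of the partners, and a lower one is not ruled out. The second minimum sits 22.2 kcal/mol above the first. Just this one step of the cycle was calculated. One nitrogen of the chelating ligand is held only loosely by copper once this step has ended.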